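`CCC(=O)[C:1]([CH-:4][N+:3](C)=[CH2:5])=[C:2](C)[CH3:6]`

Let me look at what sits around the reacting atoms. C6 is a methyl carbon on C2, and C2 carries a second methyl group. C2 is double-bonded to C1. C1 bears a propanoyl group and is joined to C4. C4 is a CH carbon with a formal negative charge, bonded to N3. N3 has a formal positive charge, a methyl group and a double bond to C5, a methylene carbon. H6 is bonded to C6. I write the step down: `CCC(=O)[C:1]([CH-:4][N+:3](C)=[CH2:5])=[C:2](C)[CH3:6]>>CCC(=O)/[C:1](=[CH:4]/[N:3](C)[CH3:5])[C:2](C)=[CH2:6]`.

Now I count the changes. H6-C5 forms and H6-C6 breaks. C6-C2 rises to a double bond. C2-C1 drops to a single bond. C1-C4 rises to a double bond. N3-C5 drops to a single bond. C5 ends as a methyl carbon, so N3 carries two methyl groups in the product. Both formal charges are gone from the drawn product. The step drawn here, read from left to right, is a [1,6] shift of hydrogen from a methyl group, cis to the dipole on the far carbon of the vinyl group, to the methylene end of a vinyl azomethine ylide, giving an N-methyl-1-aminodiene.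

I turn to the saddle point between these two ends. How high is it? From which minimum do I count? Does the number move when the energy method changes on the same geometries? Does a surrounding continuum move it? I take these one at a time.

I fix my convention: unless something else is named, an energy here is an electronic energy at ωB97M-V/def2-TZVP on geometries from B3LYP-D3(BJ)/def2-SVP in the gas phase and a barrier is counted from the reactant at its lowest located minimum. The calculation assigns this step an 8.7 kcal/mol barrier above the reactant at its lowest located minimum, in electronic energy at ωB97M-V/def2-TZVP//B3LYP-D3(BJ)/def2-SVP in the gas phase.

Now the starting point. The path has a minimum of its own at the reactant end, and I count from that one next. The same saddle point then stands at a 7.0 kcal/mol barrier above the minimum at the reactant end of the path, in electronic energy at ωB97M-V/def2-TZVP//B3LYP-D3(BJ)/def2-SVP in the gas phase.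

Next I keep the geometries and swap the method. With the saddle point and the minima on both sides kept as optimised at B3LYP-D3(BJ)/def2-SVP, the barrier in electronic energy above the reactant at its lowest located minimum in the gas phase comes to 4.5 kcal/mol at B3LYP-D3(BJ)/def2-SVP, 3.2 kcal/mol at PBE0-D3(BJ)/def2-SVP, 7.7 kcal/mol at ωB97X-D/def2-TZVP and 8.7 kcal/mol at ωB97M-V/def2-TZVP. I take the method of the geometries as my reference and go through the shifts one by one. In electronic energy in the gas phase, the change from B3LYP-D3(BJ)/def2-SVP to PBE0-D3(BJ)/def2-SVP//B3LYP-D3(BJ)/def2-SVP lowers the barrier, counted from the reactant at its lowest located minimum, by 1.3 kcal/mol. In electronic energy in the gas phase, the change from B3LYP-D3(BJ)/def2-SVP to ωB97X-D/def2-TZVP//B3LYP-D3(BJ)/def2-SVP raises the barrier, counted from the reactant at its lowest located minimum, by 3.2 kcal/mol.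

Now I surround the molecule with a continuum, one solvent and two models at a time. At B3LYP-D3(BJ)/def2-SVP, in electronic energy, a conductor-like polarizable continuum model of acetonitrile in place of the gas phase moves the barrier, counted from the reactant at its lowest located minimum, by 0.2 kcal/mol: the two values count as about the same. At B3LYP-D3(BJ)/def2-SVP, in electronic energy, the SMD (solvation model based on density) continuum model of acetonitrile in place of the gas phase moves the barrier, counted from the reactant at its lowest located minimum, by 0.0 kcal/mol: the two values count as about the same. I move on to the second solvent, again with both models. At B3LYP-D3(BJ)/def2-SVP, in electronic energy, a conductor-like polarizable continuum model of toluene in place of the gas phase moves the barrier, counted from the reactant at its lowest located minimum, by 0.0 kcal/mol: the two values count as about the same. At B3LYP-D3(BJ)/def2-SVP, in electronic energy, the SMD (solvation model based on density) continuum model of toluene in place of the gas phase moves the barrier, counted from the reactant at its lowest located minimum, by 0.1 kcal/mol: the two values count as about the same.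

Where does the step lead? The step has a reaction energy that comes to -27.0 kcal/mol between the minima at the two ends of the path, in electronic energy at B3LYP-D3(BJ)/def2-SVP in the gas phase. The path shows a reaction energy that comes to -29.6 kcal/mol between the minima at the two ends of the path, in electronic energy at ωB97M-V/def2-TZVP//B3LYP-D3(BJ)/def2-SVP in the gas phase.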